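`COC(=O)[N-:1][N+:7](C)=[CH2:9].FC(F)(F)[C:8]#[CH:4]>>COC(=O)[N:1]1[N:7](C)[CH2:9][C:8](C(F)(F)F)=[CH:4]1`

`COC(=O)[N-:1][N+:7](C)=[CH2:9].CO[C:8]#[CH:4]>>COC(=O)[N:1]1[N:7](C)[CH2:9][C:8](OC)=[CH:4]1`

One class holds both reactions shown: taken from left to right as drawn, either one is a 1,3-dipolar cycloaddition of an azomethine imine to an alkyne.

The same azomethine imine stands on the left-hand side of both reactions, the trifluoromethyl member and the methoxy member. In it, N1 carries the ester group and a negative charge, N7 carries a methyl group and a positive charge, and C9 is the methylene end, double-bonded to N7. Its partner is a terminal alkyne, with C8 triple-bonded to C4 and a hydrogen on C4. The right-hand side of each reaction is one molecule with a five-membered ring. The ring runs N1, N7, C9, C8, C4 and closes back on N1. Two bonds form, the same two in both members: C9-C8 and N1-C4. C9-N7 drops to a single bond. C8-C4 is a triple bond on the left and a double bond on the right. The charges on N1 and N7 are gone.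

The one group that changes sits on C8. The trifluoromethyl member has a trifluoromethyl group there, joined through its carbon, and the methoxy member has a methoxy group, joined through its oxygen. On the left-hand side, that group stands on an alkyne carbon. On the right-hand side, it stands on a ring carbon that holds the new bond to C9 and the double bond to C4. On both sides, then, the group is directly on an atom whose bonds change.

Lower means more negative or less positive, and a lower member is named only where the two differ by more than 1.0 kcal/mol; gas phase and electronic energy are common to the four reaction energies; at neither level is a structure relaxed again: reactants and products stand as optimised at B3LYP-D3(BJ)/def2-SVP; one definition serves both members: right-hand side less left-hand side, taken between the separate, relaxed molecules of the two sides.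

At B3LYP-D3(BJ)/def2-SVP, -77.0 kcal/mol is computed as the reaction energy of the trifluoromethyl member, -70.9 kcal/mol as that of the methoxy member: a difference of 6.1 kcal/mol, and the trifluoromethyl member lies lower.

Taken at B3LYP-D3(BJ)/def2-TZVP, the reaction energy is -67.8 kcal/mol in the trifluoromethyl member's case and -62.7 kcal/mol in the methoxy member's: a difference of 5.1 kcal/mol, and the trifluoromethyl member lies lower.

Run the methoxy member's reaction forwards and the trifluoromethyl member's backwards, on paper: the energy of that exchange is the methoxy member's reaction energy less the trifluoromethyl member's.

Putting B3LYP-D3(BJ)/def2-TZVP in place of B3LYP-D3(BJ)/def2-SVP shifts the trifluoromethyl member's reaction energy by +9.2 kcal/mol and the methoxy member's by +8.2 kcal/mol: the difference goes from +6.1 kcal/mol to +5.1 kcal/mol, a change of 1.0 kcal/mol.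

In this class, where 263 pairs of 257 reactions are counted, 0.4 kcal/mol is the median size of a difference's change, 9.1 kcal/mol that of a reaction energy's shift; in eight pairs out of ten the change is 0.8 kcal/mol or less; ranking is possible at B3LYP-D3(BJ)/def2-SVP for 197 pairs: at B3LYP-D3(BJ)/def2-TZVP the ranking comes out the same in 189, opposite in none, too close to call in 8; this pair is one of the pairs counted for the class.

For one more pair from the class, no correction is applied: the difference at B3LYP-D3(BJ)/def2-SVP is taken over at B3LYP-D3(BJ)/def2-TZVP, and eight times out of ten that misses by 0.8 kcal/mol or less; the ranking is kept in 189 of 197 ranked pairs; one reaction energy alone shifts by 9.1 kcal/mol in the median, at least double the 0.4 kcal/mol of a difference; whether either level is right in itself, these counts do not say.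

Carried over unchanged, this pair's difference would be off by 1.0 kcal/mol, outside the 0.8 kcal/mol allowed; and the trifluoromethyl member keeps the lower reaction energy from B3LYP-D3(BJ)/def2-SVP to B3LYP-D3(BJ)/def2-TZVP.

How often such an estimate holds was counted on some computed cases of the class; for further cases it may hold less often.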